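I look at what is drawn before anything else. `CC(=O)[C:1](C)=[N+:3]=[N-:6]` has an acetyl group and a methyl group on C1, and C1 is joined to N3, which is joined to the terminal N6. `C[C:5]#[C:9]C1CCC1` has a triple bond between C5 and C9, with a methyl group on C5 and a cyclobutyl group on C9. So the two ends of the chain can meet the two alkyne carbons in two ways.

I write out the first way. Path 1 is `CC(=O)[C:1](C)=[N+:3]=[N-:6].C[C:5]#[C:9]C1CCC1>>CC(=O)[C@:1]1(C)[N:3]=[N:6][C:9](C2CCC2)=[C:5]1C`. Here C1-C5 forms and N6-C9 forms, which puts the methyl-bearing carbon next to C1 and the cyclobutyl-bearing carbon next to N6.

Now the second way. Path 2 is `CC(=O)[C:1](C)=[N+:3]=[N-:6].C[C:5]#[C:9]C1CCC1>>CC(=O)[C@@:1]1(C)[N:3]=[N:6][C:5](C)=[C:9]1C1CCC1`. Here C1-C9 forms and N6-C5 forms, which puts the cyclobutyl-bearing carbon next to C1 and the methyl-bearing carbon next to N6.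

Either way, a ring of five atoms closes: C1, N3, N6 and both alkyne carbons. C1 ends with four neighbours: the acetyl carbon, the methyl carbon, N3 and a former alkyne carbon.

The forecaster reasoned that C1 already carried two groups and that N6 was small. It reasoned that the cyclobutyl group was considerably larger than the methyl group. The forecaster judged that the cyclobutyl group would sit badly against C1 on path 2, and that N6 would tolerate it easily on path 1. The forecaster thought that the electronic bias between C5 and C9 would be weak, and that it would point the same way. The forecaster expected that path 1 would have the lower barrier.

For the energies, the setting, unless another is named: electronic energy, ωB97M-V/def2-TZVP//B3LYP-D3(BJ)/def2-SVP, the gas phase, with a barrier measured from the separated molecules. On the two barriers: the blind forecast that path 1 would have the lower barrier does not hold: the barrier in electronic energy above the separated molecules at ωB97M-V/def2-TZVP//B3LYP-D3(BJ)/def2-SVP in the gas phase on path 1, 17.8 kcal/mol, and that on path 2, 17.9 kcal/mol, are about the same.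

Next I walk each path to its saddle point. In both transition states the acetyl carbonyl group is s-trans to the reacting C1-N3 double bond, and the reacting atoms form a ring of five atoms. By bond order is meant the Wiberg bond order in the IAO basis, by charge the IAO charge, at B3LYP-D3(BJ)/def2-SVP.

I take path 1 now. Its saddle point has lengths of 2.29 Å for C1-C5 and 2.19 Å for N6-C9 at the transition state of path 1.

I turn to path 2. Its saddle point has lengths of 2.31 Å for C1-C9 and 2.18 Å for N6-C5 at the transition state of path 2. N6-C5 and C1-C9 are about equally far along at the transition state of path 2.

Placing both saddle points on the way from reactants to products, the transition state is early in both paths.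

Now I set the two barriers side by side. The barrier in electronic energy above the separated molecules at ωB97M-V/def2-TZVP//B3LYP-D3(BJ)/def2-SVP in the gas phase of path 2 and that of path 1 lie 0.1 kcal/mol apart, which counts as about the same. Path 1 and path 2 lie too close to name a winner.

What can I compare at the saddle points? I start with the dipole ends: the two paths are about the same in the charge on C1 and the charge on N6, all at the transition state.

Then I check the former alkyne carbons. Path 1 carries a charge of -0.07 e on C5 at the transition state of path 1 and a charge of -0.07 e on C9. Path 2 carries a charge of -0.08 e on C9 at the transition state of path 2 and a charge of -0.06 e on C5.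

I move on to the two ring products. The reaction energy in electronic energy between the separate, relaxed molecules of the two sides at ωB97M-V/def2-TZVP//B3LYP-D3(BJ)/def2-SVP in the gas phase on path 1, -51.1 kcal/mol, is lower than that on path 2, -49.4 kcal/mol.

One check remains, the level used for the geometries: the barrier in electronic energy above the separated molecules at B3LYP-D3(BJ)/def2-SVP in the gas phase on path 1, 14.1 kcal/mol, and that on path 2, 14.0 kcal/mol, are about the same.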